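In `C[C:1]#[N+:5][S-:8].CO[CH:3]=[CH2:9]>>CO[C@H:3]1[S:8][N:5]=[C:1](C)[CH2:9]1`, a methyl group sits on C1 of the nitrile sulfide and a methoxy group sits on C3 of the alkene. As drawn, from left to right, this step is a 1,3-dipolar cycloaddition of a nitrile sulfide to an alkene. The nitrile sulfide is a chain of three atoms, C1, N5 and S8, drawn with a triple bond between C1 and N5, a formal positive charge on N5 and a formal negative charge on S8. The alkene has its double bond between C3, which also holds one hydrogen, and C9, a methylene end. Two bonds form: C1-C9 joins the methylene end to the carbon of the chain, and S8-C3 joins the sulfur to the carbon that bears the oxygen. C1-N5 drops to a double bond, and C9-C3 drops to a single bond. The product is an uncharged five-membered ring of C3, S8, N5, C1 and C9, with C3 drawn as a stereocentre. A solvent model enters by single points alone, on the geometries optimised in the gas phase; all barriers rest on electronic energies from B3LYP-D3(BJ)/def2-SVP; the zero of every barrier is the separated molecules. In the gas phase this step's barrier is 3.8 kcal/mol; in a conductor-like polarizable continuum model of toluene it is 5.1 kcal/mol, a shift of +1.3 kcal/mol with the change of medium. Looking at all 570 counted steps of this class, a median shift of +1.4 kcal/mol is found, and a span of +0.9 kcal/mol to +2.3 kcal/mol for eight of ten; this step is one of the counted; it lies within that span. As for a further step of this class, to get the barrier in the conductor-like model of toluene, add 1.4 kcal/mol to the one in the gas phase; the margin that goes with the estimate is 0.9 kcal/mol, the span's greatest distance from the median; no error of a continuum model is in that margin, only the spread of the shift; with 0.9 kcal/mol of margin on 1.4 kcal/mol, eight cases of ten share the sign of the shift, while its size runs from +0.9 kcal/mol to +2.3 kcal/mol. With this step's own numbers the rule reads 3.8 kcal/mol plus 1.4 kcal/mol, or 5.2 kcal/mol, beside 5.1 kcal/mol computed in the conductor-like model of toluene, a distance of 0.1 kcal/mol, inside the margin; had nothing been added, 1.3 kcal/mol would lie between the two.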